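`COC(OC)[C:1](=[O:9])[CH2:6][B:2]1OCCCO1`

You have two bonds to look for, B2-O9 and B2-C6, in this reaction: `COC(OC)[C:1](=[O:9])[CH2:6][B:2]1OCCCO1>>COC(OC)[C:1]([O:9][B:2]1OCCCO1)=[CH2:6]`. As drawn, from left to right, this step is a 1,3-shift of boron from carbon to oxygen in an alpha-boryl ketone. Which of the two is new on the right, and which is gone? B2-O9 forms and B2-C6 breaks, so B2 passes from C6 to O9. What stands on the left? A ketone: C1 carries O9 by a double bond, and its two carbon neighbours are C6 and the carbon of the dimethoxymethyl group, which bears two methoxy groups and one hydrogen. C6 is a methylene carbon, bonded to C1 and B2. And the boron? B2 carries C6 and two oxygens of a ring. That ring has six members: the boron, two oxygens and a chain of three methylene carbons. What stands on the right? An alkene with a methylene end: C6-C1 rises to a double bond, and C1-O9 drops to a single bond. C6 has two hydrogens and C1 as its neighbours. O9 links C1 to B2, and the boron of the product is bonded to three oxygens and to no carbon. By reaction energy is meant the difference between the reactant and the product, each at its lowest located minimum; the two levels differ in how the energy is computed, not in the structures: the geometries are those of B3LYP-D3(BJ)/def2-SVP; the energies are electronic, in the gas phase. For this step the calculation gives a reaction energy of -14.7 kcal/mol at M06-2X/def2-TZVP and of -10.8 kcal/mol at ωB97M-V/def2-TZVP; that is a shift of +3.9 kcal/mol. Among the 88 steps counted for this class, the shift has a median of +3.2 kcal/mol, eight of ten from +2.5 kcal/mol to +3.7 kcal/mol; this step, one of those counted, lies over that span. Given a further step of the class, the class's rule gives that step's reaction energy at ωB97M-V/def2-TZVP as the one at M06-2X/def2-TZVP plus 3.2 kcal/mol, with a margin of 0.7 kcal/mol (how far that span reaches from its median); what the margin covers is the shift's spread among the counted steps, not the error of either level. For this step the rule yields -14.7 kcal/mol plus 3.2 kcal/mol, that is -11.5 kcal/mol; the value computed at ωB97M-V/def2-TZVP is -10.8 kcal/mol, a gap of 0.7 kcal/mol, inside the margin; without the median shift the two values lie 3.9 kcal/mol apart; since the margin is the span's longer side, a step beyond the end nearer the median can still lie inside it.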